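What sits where in `O=[C:4]1[CH:3]=[C:8](c2ccccc2)[C@@H:9]1Oc1ccccc1>>O=[C:4]=[CH:3]/[C:8](c1ccccc1)=[CH:9]\Oc1ccccc1`? C4 carries the carbonyl oxygen, C9 carries a phenoxy group and a hydrogen, C8 carries a phenyl group, and C3 carries a hydrogen. The ring as drawn holds four carbon atoms, with C4 joined to both C3 and C9. What must change can be read off as well. C4-C9 breaks, and it is the one bond that does; no new bond forms between separate atoms. In the drawn product C4-C3 rises to a double bond, C8-C9 rises to a double bond, and C3-C8 drops to a single bond. As drawn, from left to right, this step is an electrocyclic ring opening of a cyclobutenone to a vinylketene.

The drawing settles which bonds change and leaves open what that costs. So what could be argued from the groups alone? The forecaster reasoned that the oxygen lone pair on C9 should feed the growing pi system as C4-C9 stretches, and that this should stabilise the saddle point. The forecaster judged that the phenyl group on C8 would change little, since it would stay conjugated at both ends of the step. The forecaster concluded that the barrier should lie below that of an unsubstituted cyclobutenone. The forecaster reasoned that opening the small ring and gaining conjugation would roughly balance the cost of turning a carbonyl into a ketene. It expected the vinylketene side to lie above the reactant.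

Any number needs its terms stated, and here they are: barriers are counted from the reactant at its lowest located minimum; unless something else is named they are given in electronic energy, in the gas phase, at ωB97M-V/def2-TZVP//B3LYP-D3(BJ)/def2-SVP. So how high is the climb? The calculation arrives at a barrier in electronic energy above the reactant at its lowest located minimum at ωB97M-V/def2-TZVP//B3LYP-D3(BJ)/def2-SVP in the gas phase that comes to 35.5 kcal/mol. The blind forecast of 26.0 kcal/mol for the barrier in electronic energy above the reactant at its lowest located minimum at ωB97M-V/def2-TZVP//B3LYP-D3(BJ)/def2-SVP in the gas phase came out 9.5 kcal/mol too low.

A sceptic next asks whether that figure hangs on its zero. A second zero is the minimum at the reactant end of the path, and from there the calculation has a barrier in electronic energy above the minimum at the reactant end of the path at ωB97M-V/def2-TZVP//B3LYP-D3(BJ)/def2-SVP in the gas phase that comes to 35.5 kcal/mol.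

Does it hang on the method, then? Holding the geometries fixed answers that: the barrier in electronic energy above the reactant at its lowest located minimum in the gas phase, always with the saddle point and the minima on both sides as optimised at B3LYP-D3(BJ)/def2-SVP, comes to 32.5 kcal/mol at B3LYP-D3(BJ)/def2-SVP, 32.9 kcal/mol at B3LYP-D3(BJ)/6-31G(d), 36.2 kcal/mol at M06-2X/6-31G(d), 37.8 kcal/mol at ωB97X-D/def2-SVP and 35.5 kcal/mol at ωB97M-V/def2-TZVP. Each of these can be read against the level that supplied the geometries. One comparison keeps the functional: going from B3LYP-D3(BJ)/def2-SVP to B3LYP-D3(BJ)/6-31G(d)//B3LYP-D3(BJ)/def2-SVP, in electronic energy in the gas phase, moves the barrier, counted from the reactant at its lowest located minimum, by 0.4 kcal/mol, which counts as about the same. A change of functional comes next: going from B3LYP-D3(BJ)/def2-SVP to M06-2X/6-31G(d)//B3LYP-D3(BJ)/def2-SVP, in electronic energy in the gas phase, raises the barrier, counted from the reactant at its lowest located minimum, by 3.7 kcal/mol. The remaining comparison on the same basis set is this one: going from B3LYP-D3(BJ)/def2-SVP to ωB97X-D/def2-SVP//B3LYP-D3(BJ)/def2-SVP, in electronic energy in the gas phase, raises the barrier, counted from the reactant at its lowest located minimum, by 5.3 kcal/mol.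

What of a surrounding medium? Toluene comes first: going from the gas phase to a conductor-like polarizable continuum model of toluene at B3LYP-D3(BJ)/def2-SVP, in electronic energy, moves the barrier, counted from the reactant at its lowest located minimum, by 0.6 kcal/mol, which counts as about the same. Acetonitrile comes with two models: going from the gas phase to a conductor-like polarizable continuum model of acetonitrile at B3LYP-D3(BJ)/def2-SVP, in electronic energy, raises the barrier, counted from the reactant at its lowest located minimum, by 1.2 kcal/mol; going from the gas phase to the SMD (solvation model based on density) continuum model of acetonitrile at B3LYP-D3(BJ)/def2-SVP, in electronic energy, raises the barrier, counted from the reactant at its lowest located minimum, by 1.5 kcal/mol.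

Where, finally, does the step lead? The path closes with a reaction energy in electronic energy between the minima at the two ends of the path at ωB97M-V/def2-TZVP//B3LYP-D3(BJ)/def2-SVP in the gas phase that comes to -0.4 kcal/mol. The two sides also show a reaction energy in electronic energy between the separate, relaxed molecules of the two sides at ωB97M-V/def2-TZVP//B3LYP-D3(BJ)/def2-SVP in the gas phase that comes to -0.4 kcal/mol. The geometry's own level has a reaction energy in electronic energy between the minima at the two ends of the path at B3LYP-D3(BJ)/def2-SVP in the gas phase that comes to -2.3 kcal/mol. The blind forecast of 4.0 kcal/mol for the reaction energy in electronic energy between the separate, relaxed molecules of the two sides at ωB97M-V/def2-TZVP//B3LYP-D3(BJ)/def2-SVP in the gas phase came out 4.4 kcal/mol too high.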